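Which bonds have to be made and broken in `Br[C:5]#[N+:4][O-:1].CC(C)(C)[C:3](c1ncco1)=[S:7]>>CC(C)(C)[C@@:3]1(c2ncco2)[O:1][N:4]=[C:5](Br)[S:7]1`? The step drawn here, read from left to right, is a 1,3-dipolar cycloaddition of a nitrile oxide to a thiocarbonyl group.

You make two new bonds, C5-S7 and O1-C3. Is anything gone on the product side? C5-N4 is a triple bond on the left and a double bond on the right, and S7-C3 drops to a single bond. Neither pair of atoms comes apart: each of those two bonds loses only part of its drawn multiplicity.

Now meet the molecules. The nitrile oxide `[O-:1][N+:4]#[C:5]Br` is a linear chain as written, with bromine on C5, a formal plus charge on N4 and a formal minus charge on O1. Its partner `CC(C)(C)[C:3](=[S:7])c1ncco1` is a thioketone. What sits at its carbon C3, besides S7? You find a tert-butyl group and an oxazole ring, and that ring is joined through its carbon lying between the ring nitrogen and the ring oxygen.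

What comes out is `CC(C)(C)[C@@:3]1(c2ncco2)[O:1][N:4]=[C:5](Br)[S:7]1`, a neutral molecule built on a new five-membered ring. Which atoms make it up? Read round it and you meet C3, O1, N4, C5 and S7, then C3 again. Both formal charges are gone from N4 and O1. C3 now bears four different groups, and the product is drawn as one configuration at that centre.

One set of geometries, optimised at B3LYP-D3(BJ)/def2-SVP, serves both levels; the comparison is of electronic energies in the gas phase; each reaction energy is taken between the separate, relaxed molecules of the two sides. At B3LYP/def2-SVP this step's reaction energy is -34.7 kcal/mol; at B3LYP-D3(BJ)/def2-SVP it is -43.0 kcal/mol: a shift of -8.3 kcal/mol. In this class, with 71 steps counted, the same change of level shifts the reaction energy by -6.8 kcal/mol in the median, by -7.9 kcal/mol to -5.3 kcal/mol in eight of ten; this step, one of those counted, lies under that span. As to a further step of the class, take 6.8 kcal/mol off the value at B3LYP/def2-SVP, and the result estimates that step's reaction energy at B3LYP-D3(BJ)/def2-SVP, allowing 1.5 kcal/mol, that span's farthest reach from its median; the margin tells how well the one level can stand in for the other in this class, not how accurate either is. Applied to this step, the rule turns -34.7 kcal/mol into -41.5 kcal/mol (less 6.8 kcal/mol); at B3LYP-D3(BJ)/def2-SVP the calculation gives -43.0 kcal/mol; the difference, 1.5 kcal/mol, is inside the margin; a step beyond the span's end nearer the median can still lie inside the margin, which is the span's longer side. On the same geometries the more reliable ωB97M-V/def2-TZVP gives this step a reaction energy of -52.1 kcal/mol.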